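`C[S@:7](=[O:5])[S:1][CH2:2]c1ccccc1>>C[S:7][OH:5].c1ccc([CH:2]=[S:1])cc1`

`CC(C)(C)[CH2:2][S:1][S@@:7](C)=[O:5]>>C[S:7][OH:5].CC(C)(C)[CH:2]=[S:1]`

Taken from left to right as drawn, the one reaction is a syn elimination of a thiosulfinate over five centres, giving a thiocarbonyl compound and a sulfenic acid and so is the other.

The single change between the two reactions is the group on C2: a phenyl ring in the phenyl member, a tert-butyl group in the tert-butyl member. The left-hand side of each is one molecule, the thiosulfinate, in which S7 carries a methyl group and a double bond to O5, S1 links S7 to C2, and C2 carries H2. The right-hand side of each is two molecules. One is the sulfenic acid, with the methyl group on S7, S7 bonded to O5 and O5 bonded to the former H2. The other is the thiocarbonyl compound, with C2 double-bonded to S1. In both members H2-O5 forms as a new bond. H2-C2 breaks, and S1-S7 breaks. C2-S1 rises to a double bond, and S7-O5 drops to a single bond. The varied group sits directly on C2, an atom whose bonds change, on each side: on the left-hand side on the carbon that bears S1 and H2, on the right-hand side on the thiocarbonyl carbon. It stands in the thiocarbonyl compound, and the sulfenic acid holds no part of it.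

Reactants and products keep their gas-phase structures, and the solvent model is applied to these in a single-point calculation; lower means more negative or less positive, and a lower member is named only where the two differ by more than 1.0 kcal/mol; a reaction energy is, for both members, the difference between the separate, relaxed molecules of the two sides, left-hand side subtracted from right-hand side; neither the kind of energy nor the level changes: each number is an electronic reaction energy at B3LYP-D3(BJ)/def2-SVP.

The phenyl member's reaction energy in the gas phase amounts to 12.6 kcal/mol, the tert-butyl member's to 17.3 kcal/mol: the phenyl member is lower in reaction energy by 4.7 kcal/mol.

In a conductor-like polarizable continuum model of acetonitrile the phenyl member shows a reaction energy of 10.1 kcal/mol, the tert-butyl member one of 14.9 kcal/mol; the two differ by 4.8 kcal/mol, with the phenyl member the lower.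

The tert-butyl member's reaction energy less the phenyl member's equals the energy of an exchange on paper, in which the tert-butyl member's reaction runs forwards and the phenyl member's backwards.

From the gas phase to the conductor-like model of acetonitrile, -2.5 kcal/mol is the shift of the phenyl member's reaction energy and -2.4 kcal/mol that of the tert-butyl member's: the difference goes from +4.7 kcal/mol to +4.8 kcal/mol, a change of 0.1 kcal/mol.

For this class the count runs over 64 pairs, which draw on 51 reactions: 0.5 kcal/mol is the median size of a difference's change, 2.3 kcal/mol that of a reaction energy's shift; in eight pairs out of ten the change is 1.2 kcal/mol or less; ranking is possible in the gas phase for 52 pairs: in the conductor-like model of acetonitrile the ranking comes out the same in 47, opposite in none, too close to call in 5; this pair is part of that count.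

In the case of one more pair from this class, no correction is applied: the difference in the gas phase is taken over in the conductor-like model of acetonitrile, and eight times out of ten that misses by 1.2 kcal/mol or less; the ranking is kept in 47 of 52 ranked pairs; the 0.5 kcal/mol of a difference compares with 2.3 kcal/mol for a reaction energy on its own: at least double; the counts compare one setting with the other and give no verdict on the continuum model.

This pair: a change of 0.1 kcal/mol in the difference, within the 1.2 kcal/mol that covers eight pairs in ten; and the phenyl member keeps the lower reaction energy from the gas phase to the conductor-like model of acetonitrile.

How often such an estimate holds was counted on some computed cases of the class; for further cases it may hold less often.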